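The question: which bonds change in the step `C[C:1]#[N+:7][O-:4].O=C1C=C(F)C(=O)[CH:3]=[CH:5]1>>C[C:1]1=[N:7][O:4][C@@H:5]2C(=O)C=C(F)C(=O)[C@H:3]12`, and how high is its barrier?

C1-C3 and O4-C5 have to be made, and no bond has to be broken outright. C1 is the carbon of the nitrile oxide, joined to a methyl group and, by a triple bond as drawn, to N7. N7 bears a formal positive charge and is joined to O4, which bears a formal negative charge. The chain of C1, N7 and O4 is therefore the three-atom partner, with a carbon at one end and an oxygen at the other. The second partner is a quinone: a ring of six carbons with two carbonyl groups in para positions, one fluorine and two ring double bonds. C3-C5 is the double bond with a hydrogen on each carbon; the other ring double bond carries the fluorine and stays as drawn. Each of C3 and C5 is joined to a carbonyl carbon. The carbonyl neighbour of C3 is bonded to the carbon that bears the fluorine, and the carbonyl neighbour of C5 is bonded to the ring carbon that bears hydrogen. The carbon end of the chain adds to C3 and the oxygen end adds to C5. Making C1-C3 and O4-C5 uses up one bond of C3-C5, which drops to a single bond, and one bond of C1-N7, which drops to a double bond. The product has no formal charges left. Its new five-membered ring holds C1, N7, O4, C5 and C3, and it is fused to the six-membered ring at C3 and C5. Both of these carbons keep their hydrogen and become stereocentres. The transition state has the reacting atoms in a ring of five atoms.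

No structure was relaxed in a solvent: each number there rests on single points at the gas-phase geometries and is set against the gas phase; energies are electronic, at B3LYP-D3(BJ)/def2-SVP, the barrier counted from the complex of the two partners; 0.5 kcal/mol or less counts as about the same. The calculation gives this step a barrier of 13.8 kcal/mol in the gas phase. For acetonitrile, the conductor-like model lowers the barrier by 0.3 kcal/mol; SMD raises it by 0.1 kcal/mol: both count as about the same as in the gas phase. For toluene, the conductor-like model lowers the barrier by 0.1 kcal/mol; SMD raises it by 0.6 kcal/mol: the first counts as about the same as in the gas phase. Between the two solvents in the conductor-like model the barrier differs by 0.2 kcal/mol, which counts as about the same. By charge is meant the IAO charge. The labelled atoms are the nitrile carbon C1, its nitrogen N7, its oxygen O4 and the two quinone ring carbons C3 and C5; at them C1-C3 and O4-C5 form, C1-N7 drops to a double bond and C3-C5 drops to a single bond. Signs aside, the labelled atoms bear about as much charge at the transition state as at the reactant end of the path. In every 100 steps computed alike whose labelled atoms bear about as much charge, signs aside, at the transition state, acetonitrile in the conductor-like model lowers the barrier in 48, raises it in 17 and leaves it about the same in 35: this step belongs to the 35 with about the same barrier; in SMD acetonitrile leaves this step's barrier about the same.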